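`C[N-:1][N+:7]#[C:8]c1ccccc1.CS[C:3]#[C:5]C`

A methyl group on N1, a phenyl ring on C8, a methylthio group on C3 and a methyl group on C5 flank the reacting atoms in `C[N-:1][N+:7]#[C:8]c1ccccc1.CS[C:3]#[C:5]C>>CS[c:3]1[n:1](C)[n:7][c:8](-c2ccccc2)[c:5]1C`. As drawn, from left to right, this step is a 1,3-dipolar cycloaddition of a nitrile imine to an alkyne. In the nitrile imine `C[N-:1][N+:7]#[C:8]c1ccccc1`, the reacting chain runs from N1 through N7 to C8. N1 carries the formal negative charge and N7 the formal positive charge, and a triple bond joins N7 to C8. The alkyne `C[C:5]#[C:3]SC` has its triple bond between C5 and C3, and the two ends of that bond bear different groups: sulfur is attached directly to C3, and a methyl carbon is attached to C5. Two bonds form between the molecules, C8-C5 and N1-C3. The drawing thereby fixes which end of the alkyne meets which end of the nitrile imine: the phenyl-bearing carbon is paired with the methyl-bearing carbon, and the methyl-bearing nitrogen with the sulfur-bearing carbon. The product `CS[c:3]1[c:5](C)[c:8](-c2ccccc2)[n:7][n:1]1C` is a pyrazole, whose new five-membered ring consists of N1, N7, C8, C5 and C3. Its drawing has no formal charges and no triple bond, and both C8-N7 and C5-C3 are now ring bonds. Geometries from B3LYP-D3(BJ)/def2-SVP; on them electronic energies in the gas phase, barriers from the complex of the two partners. Between M06-2X/def2-TZVP and ωB97M-V/def2-TZVP this step's barrier moves by -2.1 kcal/mol: from 13.0 kcal/mol to 10.9 kcal/mol. The median move among 121 steps of its class computed alike is -1.3 kcal/mol; eight of ten are found in the span from -1.9 kcal/mol to -0.9 kcal/mol: this step lies under the lower end of that span. The ωB97M-V/def2-TZVP barrier of a next step computed alike is estimated from its M06-2X/def2-TZVP barrier by adding the class's median, and 0.6 kcal/mol is the allowance: eight of ten or more of the steps counted came within the allowance. By themselves this step's two barriers differ by 2.1 kcal/mol; the sum with the median is 11.7 kcal/mol, 0.8 kcal/mol the distance left: outside the allowance. This step is one of the 121 steps counted.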